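Here is the reaction on the board today: `CC[C:2](=[O:1])[NH:8][C:7](O)([OH:3])[CH3:5]>>CC[C:2]([OH:1])([NH:8][C:7](O)=[O:3])[CH3:5]`. The forecaster thought of a methyl group that would migrate from C7 across N8 to C2, with a proton that would pass from O3 to O1 in the same event.

You can follow that thought on the drawing. On the left, C7 carries the methyl carbon C5, the nitrogen N8, the hydroxyl oxygen O3 with its hydrogen H3, and a second hydroxyl group. C2 is a carbonyl carbon, doubly bonded to O1, with an ethyl group and N8 beside it. On the right, C2 is a tetrahedral carbon holding the ethyl group, N8, C5 and the hydroxyl oxygen O1. C7 keeps N8 and its second hydroxyl group, and C7-O3 rises to a double bond. Two bonds form, C5-C2 and O1-H3. Two break, C7-C5 and O3-H3.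

What did the structures suggest about the climb? The forecaster reasoned that the methyl carbon would have to bridge two carbons separated by one nitrogen, and that this would be the hard part. It reasoned that a saturated carbon would have no lone pair or pi system to lean on in the bridged state. The forecaster argued that the proton transfer would be comfortable but would do nothing to rescue the methyl shift. The two hydroxyl groups on C7 should help to expel the methyl group, and the amide carbonyl should serve as a reasonable acceptor. The forecaster concluded that the methyl shift would still dominate the barrier.

And the geometry at the top? The forecaster pictured the methyl carbon roughly midway between C7 and C2, with two partial bonds of like length. The proton should be partly transferred, with O3-H3 stretched moderately. The forecaster reasoned that reactant and product were of similar type, so the transition state should sit near the middle of the path.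

Now you can leave the drawing and turn to the calculation. How high is the climb? Unless something else is named, an energy here is an electronic energy at ωB97M-V/def2-TZVP on geometries from B3LYP-D3(BJ)/def2-SVP in the gas phase, and a barrier is counted from the minimum at the reactant end of the path. With the saddle point and the minima on both sides kept as optimised at B3LYP-D3(BJ)/def2-SVP, the barrier in electronic energy above the minimum at the reactant end of the path in the gas phase comes to 78.9 kcal/mol at B3LYP-D3(BJ)/def2-SVP, 83.2 kcal/mol at M06-2X/def2-TZVP and 82.3 kcal/mol at ωB97M-V/def2-TZVP. The blind forecast of 58.0 kcal/mol for the barrier in electronic energy above the minimum at the reactant end of the path at ωB97M-V/def2-TZVP//B3LYP-D3(BJ)/def2-SVP in the gas phase came out 24.3 kcal/mol too low. For the balance between the two ends, the calculation has a reaction energy in electronic energy between the minima at the two ends of the path at ωB97M-V/def2-TZVP//B3LYP-D3(BJ)/def2-SVP in the gas phase that comes to -7.1 kcal/mol.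

Where do the atoms stand at the top? Begin with the methyl carbon and its old partner. The path opens with C7-C5 measuring 1.52 Å at the reactant end of the path, and the transition state has C7-C5 measuring 2.28 Å at the transition state. Now the new partner. The forming bond ends the path with C5-C2 measuring 1.53 Å at the product end of the path, and the optimised transition state has C5-C2 measuring 2.23 Å at the transition state. The forecast of 2.10 Å for C5-C2 came out 0.13 Å too short, which counts as a hit.

What about the proton? The bond it leaves opens the path with O3-H3 measuring 0.98 Å at the reactant end of the path, and the transition state has O3-H3 measuring 1.05 Å at the transition state. The forecast of 1.20 Å for O3-H3 came out 0.15 Å too long. On the receiving oxygen, the transition state has O1-H3 measuring 1.49 Å, and the path ends with O1-H3 measuring 0.97 Å at the product end of the path.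

Lengths alone leave one question open: how far has each bond come? Bond orders are Wiberg bond orders in the IAO basis and charges are IAO charges, at B3LYP-D3(BJ)/def2-SVP. Around the methyl carbon you find C7-C5 with a bond order of 0.28 at the transition state and C5-C2 with a bond order of 0.35. Around the proton you find O3-H3 with a bond order of 0.61 and O1-H3 with a bond order of 0.23.

Look next at the migrating carbon itself. C5 starts with a charge of -0.41 e on C5 at the reactant end of the path, and the computed structure at the top has a charge of -0.65 e on C5 at the transition state. The carbon it leaves goes from a charge of 0.52 e on C7 at the reactant end of the path to a charge of 0.61 e on C7 at the transition state.

Now set each bond on its own scale, from where it starts to where it ends. C7-C5 stands at 71% of its change in bond order, and C5-C2 stands at 35% of its change in bond order. O3-H3 stands at 21% of its change in bond order, and O1-H3 stands at 19% of its change in bond order. Along the path O3-H3 and O1-H3 change together. On average the four forming and breaking bonds stand at 37% of their change in bond order at the transition state. The blind forecast that the transition state would be central does not hold: this is an early transition state.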